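Study note on one step: `N1([C@@H]([N:7](CCC[CH2:2][Br:1])[C@@H](CCC(=O)O)C(O)=O)C(=O)O)C(c2ccccc2C1=O)=O>>C1(=O)c2ccccc2C(N1[C@H](C(O)=O)[N+:7]1([C@H](C(=O)O)CCC(=O)O)CCC[CH2:2]1)=O.[Br-:1]`.

The forecaster reasoned that a neutral molecule would become an ion pair here, and that charge separation would be the main cost. The drawing shows a ring closure in which an amine expels bromide from its own chain. In the reactant N7 carries three carbon groups, and the bromobutyl chain ends in C2, which bears Br1. N7-C2 forms and C2-Br1 breaks. The product holds a five-membered ring with a positive nitrogen, and bromide stands apart as an anion.

Back to the forecast. The forecaster thought a four-carbon tether would favour the ring closure. Bromide should be a good leaving group, and C2 should be an open primary carbon. The forecaster judged N7 a poor nucleophile. The forecaster reasoned that the neighbouring acid groups and the phthalimide nitrogen would weaken its lone pair. Those groups should also destabilise positive charge on N7, which should raise the barrier. The forecaster argued that the acid hydroxyl groups could reach toward the departing bromide, and that this contact should offset part of the charge cost. The forecaster concluded with a single free energy figure from these effects. For the transition state, the forecaster reasoned that bromide would have to stretch far beyond its normal bond length, and that the weak nucleophile would have to approach closely. The forecaster pictured the forming bond as unfinished but well developed.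

Now the calculation. Both geometries and energies rest on OrbMol v2, which is a neural network potential. Here the measure is gas-phase free energy (298 K, 1 atm, low modes treated after Grimme), from the minimum on the reactant side, unless said otherwise.

How high is the step? The calculation arrives at a barrier of 38.4 kcal/mol. The blind forecast of 27.0 kcal/mol for the barrier lies 11.4 kcal/mol under the calculated value. Next comes a 26.1 kcal/mol reaction energy from start to end of the path, with the products together as an ion pair. The path started from one initial conformer.

Now C2-Br1. The reactant has C2-Br1 of length 1.95 Å at the reactant end of the path, and the saddle point has C2-Br1 of length 2.60 Å in the transition state. The forecast of 2.60 Å for C2-Br1 is exactly the calculated value. For the two bonds at the saddle point, the Wiberg bond orders were computed with GFN2-xTB. The optimised structure carries a bond order of 0.46 for C2-Br1 in the transition state.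

Then N7-C2, the new bond. The product has N7-C2 measuring 1.55 Å at the end of the path. The saddle point carries a bond order of 0.39 for N7-C2 at the saddle and an N7-C2 distance of 1.97 Å in the transition state. The forecast of 2.08 Å for N7-C2 is 0.11 Å longer than the calculated value. The potential was fitted to ωB97M-V in def2-TZVPD. The reaction energy is uphill only because nothing solvates the ions in the gas phase: in a polar solvent such a ring closure runs downhill, to the ammonium salt.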